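`c1ccc([C:8]#[N+:3][S-:9])cc1.C1CC([CH:5]=[CH2:4])C1`

When you replace the cyclobutyl group on C5 by a pentafluorophenyl group, which of the two new bonds shows the change at the transition state?

Start with the reaction as drawn for the cyclobutyl member: `c1ccc([C:8]#[N+:3][S-:9])cc1.C1CC([CH:5]=[CH2:4])C1>>c1ccc([C:8]2=[N:3][S:9][CH2:4][C@@H:5]2C2CCC2)cc1`. The nitrile sulfide `c1ccc([C:8]#[N+:3][S-:9])cc1` is common to both reactions: a phenyl ring on C8, with N3 between C8 and S9. Its partner is `C1CC([CH:5]=[CH2:4])C1` in one member and `Fc1c(F)c(F)c([CH:5]=[CH2:4])c(F)c1F` in the other. Cyclobutyl is a ring of four saturated carbons, joined to C5 through one of them. Pentafluorophenyl is a benzene ring with fluorine on all five free positions, joined to C5 through its sixth carbon. Everything else is shared.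

What happens to these atoms? C8-C5 forms and S9-C4 forms, in the same step, and C5-C4 drops to a single bond while C8-N3 drops from a triple to a double bond. The products are `c1ccc([C:8]2=[N:3][S:9][CH2:4][C@@H:5]2C2CCC2)cc1` and `Fc1c(F)c(F)c([C@H:5]2[CH2:4][S:9][N:3]=[C:8]2c2ccccc2)c(F)c1F`, each with a five-membered ring. Where does the varied group sit? Directly on C5, an atom that gains a bond, and C4, its neighbour, takes the other new bond.

That leaves you with three open questions. Does the swap touch the barrier? Does it show in the bond at its own carbon, in the bond at the neighbouring carbon, or in both? Does it reach the energy of the whole step?

Now for the energies. For all that comes, unless something else is named, barriers are counted from the separated molecules and given in electronic energy, in the gas phase, at ωB97M-V/def2-TZVP//B3LYP-D3(BJ)/def2-SVP. In the calculation, going from the cyclobutyl member to the pentafluorophenyl member lowers the barrier in electronic energy above the separated molecules at ωB97M-V/def2-TZVP//B3LYP-D3(BJ)/def2-SVP in the gas phase by 4.7 kcal/mol, from 9.2 kcal/mol to 4.5 kcal/mol. Set beside that, the barrier in electronic energy above the separated molecules at B3LYP-D3(BJ)/def2-SVP in the gas phase for the cyclobutyl member, 4.7 kcal/mol, is higher than that for the pentafluorophenyl member, 1.0 kcal/mol.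

Next you look at the two transition states, one bond at a time. A note for the reading: by bond order is meant the Wiberg bond order in the IAO basis, at B3LYP-D3(BJ)/def2-SVP. Begin at C5, the carbon that carries the group. What about C8-C5? The two members are about the same in the C8-C5 distance and the share of its change in bond order that C8-C5 has made, all at the transition state.

Now move one atom along, to S9-C4. How long is it? In the optimised structures, S9-C4 at the transition state of the cyclobutyl member, 2.70 Å, is longer than that bond at the transition state of the pentafluorophenyl member, 2.50 Å. And how far has it come? The share of its change in bond order that S9-C4 has made at the transition state of the cyclobutyl member, 28%, is smaller than that at the transition state of the pentafluorophenyl member, 40%.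

Where on the path do these two saddle points lie? Here, the transition state is early in both members. And where does the step end? For the two ends of the reaction, the reaction energy in electronic energy between the separate, relaxed molecules of the two sides at ωB97M-V/def2-TZVP//B3LYP-D3(BJ)/def2-SVP in the gas phase for the pentafluorophenyl member, -50.4 kcal/mol, is higher than that for the cyclobutyl member, -51.5 kcal/mol.

Does the barrier go with the S9-C4 distance at the transition state here?

In this pair the lower barrier in electronic energy above the separated molecules at ωB97M-V/def2-TZVP//B3LYP-D3(BJ)/def2-SVP in the gas phase goes with the shorter S9-C4 distance at the transition state.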